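In `C[N+:8](C)([CH2:2][CH:5]=[CH2:3])[CH-:1][c:4]1c(F)c(F)c(F)c(F)c1F>>C[N:8](C)[C@@H:1]([CH2:3][CH:5]=[CH2:2])[c:4]1c(F)c(F)c(F)c(F)c1F`, the bond to be made is C3-C1 and the bond to be broken is C2-N8. The step drawn here, read from left to right, is a [2,3]-sigmatropic rearrangement of an allylic sulfonium or ammonium ylide.

The reactant is an overall neutral molecule with formal charges on two neighbouring atoms: N8 is a positively charged ammonium nitrogen, and C1, bonded to it, is a negatively charged carbon. N8 also bears two methyl groups and an allyl group. The allyl group is attached through its methylene carbon C2 and continues to C5, which bears one hydrogen, and then to the terminal methylene carbon C3, with the double bond between C5 and C3. C1 bears one hydrogen and a pentafluorophenyl ring attached at the ring carbon C4; each of the five other ring carbons carries a fluorine.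

The product is an uncharged amine, in which N8 bears the two methyl groups and C1. The four substituents on C1 are all different: N8, the ring at C4, one hydrogen and C3. C1 is drawn as a stereocentre with one defined configuration, and the reactant has no stereocentre there. C3 is now a methylene carbon between C1 and C5. C3-C5 drops to a single bond and C5-C2 rises to a double bond, making C2 the terminal methylene carbon. Neither N8 nor C1 bears a formal charge on this side.

Reaction energies are differences between the reactant and the product, each at its lowest located minimum; all energies are electronic energies in the gas phase; the two levels differ in how the energy is computed, not in the structures: the geometries are those of B3LYP-D3(BJ)/def2-SVP. At B3LYP-D3(BJ)/def2-SVP this step's reaction energy is -51.2 kcal/mol; at B3LYP-D3(BJ)/def2-TZVP it is -49.7 kcal/mol: a shift of +1.5 kcal/mol. Among the 43 steps counted for this class, the median shift is +5.6 kcal/mol, with eight of ten between +1.6 kcal/mol and +6.2 kcal/mol; this step, one of those counted, lies under that span. On a further step of the class, its reaction energy at B3LYP-D3(BJ)/def2-SVP plus 5.6 kcal/mol stands for the one at B3LYP-D3(BJ)/def2-TZVP, allowing 4.0 kcal/mol, as far as that span reaches from the median; the margin is on the shift between the two levels alone, not on how accurate either level is. On this step: -51.2 kcal/mol plus 5.6 kcal/mol gives -45.6 kcal/mol; the calculation at B3LYP-D3(BJ)/def2-TZVP has -49.7 kcal/mol; the difference, 4.1 kcal/mol, is outside the margin.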